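Let us take this case from the drawing, and you follow along. The reactant is `C[c:6]1[n:5][n:2][cH:9]n1C`, a five-membered ring with three nitrogens and two carbons. Which groups sit at the reacting atoms? C6 carries a methyl group and C9 carries a hydrogen. Both carbons are bonded to the ring nitrogen that bears the other methyl group. On their other sides C6 is bonded to N5 and C9 to N2, and N5 and N2 are bonded to each other. With labels the step is `Cn1[cH:9][n:2][n:5][c:6]1C>>CN1[CH:9]2[N:2]=[N:5][C:6]12C`.

What has to happen? C6-C9 forms, across the ring. C6, C9 and the methylated nitrogen then make a ring of three atoms, and C6, C9, N2 and N5 make a ring of four, so the product `CN1[CH:9]2[N:2]=[N:5][C:6]21C` is bicyclic. C6-N5 drops to a single bond, C9-N2 drops to a single bond, and N5-N2 rises to a double bond. No bond breaks.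

What would you expect from the structures alone? The forecaster reasoned that the ring gives up all of its delocalization in this step. It reasoned that the product with its two small fused rings would lie high above the reactant. On such a climb the transition state should look like the product, and the forecaster expected a late one. The forecaster pictured a single motion in which the new bond and the pi electrons would change as one, and it expected no intermediate. The forecaster held that the closure would be symmetry-hindered, and it expected a very high barrier.

Now walk the path from the reactant end. Two conventions come in here: barriers are counted from the minimum at the reactant end of the path; unless something else is named they are given in electronic energy, in the gas phase, at B3LYP-D3(BJ)/def2-SVP, and by bond order is meant the Wiberg bond order in the IAO basis.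

Where do the two carbons stand near the start of the stretch? The calculation gives that at 9% of the stretch of the path in which the bonds change the electronic energy at B3LYP-D3(BJ)/def2-SVP in the gas phase is 115.5 kcal/mol above the minimum at the reactant end of the path, with C6-C9 at 1.88 Å (bond order 0.18).

How high is the top? The calculation gives a 119.1 kcal/mol barrier in electronic energy above the minimum at the reactant end of the path at B3LYP-D3(BJ)/def2-SVP in the gas phase. Beside it stands a 114.1 kcal/mol barrier in electronic energy above the minimum at the reactant end of the path at ωB97M-V/def2-TZVP//B3LYP-D3(BJ)/def2-SVP in the gas phase. On the height, the blind forecast of 72.0 kcal/mol for the barrier in electronic energy above the minimum at the reactant end of the path at B3LYP-D3(BJ)/def2-SVP in the gas phase came out 47.1 kcal/mol too low.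

Where does the top lie? According to the calculation, the transition state lies at 27% of the stretch of the path in which the bonds change. On its position, the blind forecast that the transition state would be late does not hold: judged by how far the bond changes have come, the transition state is early.

Look next at the same carbon pair beyond the top. There the calculation gives that at 46% of the stretch of the path in which the bonds change the electronic energy at B3LYP-D3(BJ)/def2-SVP in the gas phase is 116.6 kcal/mol above the minimum at the reactant end of the path, with C6-C9 at 1.74 Å (bond order 0.62).

And the shape of the whole path? Here the blind forecast that the path would run in one stage holds: the path runs in one stage.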